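Here is the step on the board: `C[Si](C)(C)[C@H:5]1[CH:8]=[CH:3][O:9]1>>C[Si](C)(C)/[CH:5]=[CH:8]/[CH:3]=[O:9]`. We look at what sits on the reacting atoms. The reactant is a four-membered ring. Its atoms run C5, C8, C3, O9, and O9 closes the ring back to C5. C5 is the saturated ring carbon, and it carries the trimethylsilyl group and one hydrogen. C8 and C3 carry one hydrogen each and share the ring double bond. Going to the right, the O9-C5 bond breaks, C8-C5 rises to a double bond, C3-C8 drops to a single bond and O9-C3 rises to a double bond. C5 keeps the trimethylsilyl group, and C3 ends up as the aldehyde carbon.

As drawn, from left to right, this step is a four-electron ring opening of a 2H-oxete.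

What should the climb cost? The forecaster reasoned that the silyl group would stabilise positive character developing at C5. It thought that the same group would weaken the O9-C5 bond by polarising it. The forecaster expected the forming carbonyl pi bond to help the opening as well. A barrier somewhat eased by the silyl group should result, set against the unsubstituted ring.

And the overall energy? The forecaster expected the step to run downhill. Energy should be released as the four-membered ring opens. The forecaster reasoned that a weak carbon-oxygen single bond would be traded for a strong carbonyl pi bond, and that the product would gain conjugation between the vinyl silane unit and the aldehyde.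

Now we turn to the energies. What follows is electronic energy at ωB97M-V/def2-TZVP on geometries from B3LYP-D3(BJ)/def2-SVP in the gas phase wherever nothing else is named, with each barrier counted from the reactant at its lowest located minimum. The calculation gives a barrier of 28.3 kcal/mol in electronic energy above the reactant at its lowest located minimum at ωB97M-V/def2-TZVP//B3LYP-D3(BJ)/def2-SVP in the gas phase. The blind forecast of 23.0 kcal/mol for the barrier in electronic energy above the reactant at its lowest located minimum at ωB97M-V/def2-TZVP//B3LYP-D3(BJ)/def2-SVP in the gas phase came out 5.3 kcal/mol too low.

Next we ask where the climb starts. The path has a minimum of its own at its reactant end. For that starting point we have a barrier of 28.3 kcal/mol in electronic energy above the minimum at the reactant end of the path at ωB97M-V/def2-TZVP//B3LYP-D3(BJ)/def2-SVP in the gas phase.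

Now we keep the geometries and vary the level. The barrier in electronic energy above the reactant at its lowest located minimum in the gas phase, always with the saddle point and the minima on both sides as optimised at B3LYP-D3(BJ)/def2-SVP, comes to 25.4 kcal/mol at B3LYP-D3(BJ)/def2-SVP, 24.3 kcal/mol at B3LYP/6-31G(d), 32.3 kcal/mol at M06-2X/6-31G(d), 27.9 kcal/mol at ωB97X-D/6-311+G(d,p) and 28.3 kcal/mol at ωB97M-V/def2-TZVP. We can also read two of these against the level that made the geometries. In electronic energy in the gas phase, the change from B3LYP-D3(BJ)/def2-SVP to M06-2X/6-31G(d)//B3LYP-D3(BJ)/def2-SVP raises the barrier, counted from the reactant at its lowest located minimum, by 7.0 kcal/mol. Beside that, in electronic energy in the gas phase, the change from B3LYP-D3(BJ)/def2-SVP to ωB97X-D/6-311+G(d,p)//B3LYP-D3(BJ)/def2-SVP raises the barrier, counted from the reactant at its lowest located minimum, by 2.5 kcal/mol.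

That leaves where the step leads. Here the calculation finds a reaction energy in electronic energy between the minima at the two ends of the path at ωB97M-V/def2-TZVP//B3LYP-D3(BJ)/def2-SVP in the gas phase that comes to -25.7 kcal/mol. We also have a reaction energy in electronic energy between the minima at the two ends of the path at B3LYP-D3(BJ)/def2-SVP in the gas phase that comes to -29.1 kcal/mol. Beside these stands a reaction energy in electronic energy between the separate, relaxed molecules of the two sides at ωB97M-V/def2-TZVP//B3LYP-D3(BJ)/def2-SVP in the gas phase that comes to -27.5 kcal/mol. The blind forecast of -27.0 kcal/mol for the reaction energy in electronic energy between the separate, relaxed molecules of the two sides at ωB97M-V/def2-TZVP//B3LYP-D3(BJ)/def2-SVP in the gas phase came out 0.5 kcal/mol too high, which counts as a hit.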